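Both members share one partner, `[H]/N=[C:8](/C)[N:9](C)O`: C8 carries a methyl group and an imine nitrogen and is bonded to N9, and N9 bears a methyl group and a hydroxyl group. The alkane is `C[CH3:7]` in the hydrogen member and `C[CH2:7]C` in the methyl member. From the drawn reactants and products, one can read off four changes: the C8-C7 and N9-H7 bonds form, while the C7-H7 and N9-C8 bonds break. The reacting atoms make a ring of four atoms at the transition state. The one change sits directly on C7, an atom at which one bond forms and another breaks: beside its methyl group, C7 carries a hydrogen in the hydrogen member and a second methyl group in the methyl member.

The forecaster reasoned that N9 would take up H7 as a proton-like hydrogen and that C8 would be the electrophilic site. That should leave C7 as a partly carbanion-like carbon, and the forecaster argued that extra methyl substitution there would be destabilizing. The forecaster thought that two methyl groups on C7 would hamper its approach to C8 in the four-membered arrangement more than one. The forecaster concluded that the hydrogen member would have the lower barrier, and it guessed a figure for the gap.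

The level is ωB97M-V/def2-TZVP//B3LYP-D3(BJ)/def2-SVP in the gas phase and the energies are given in electronic energy, unless something else is named; a barrier is counted from the complex of the two partners. As to direction, the blind forecast that the hydrogen member would have the lower barrier holds: the barrier in electronic energy above the complex of the two partners at ωB97M-V/def2-TZVP//B3LYP-D3(BJ)/def2-SVP in the gas phase for the hydrogen member, 86.0 kcal/mol, is lower than that for the methyl member, 87.6 kcal/mol. The blind forecast of 2.0 kcal/mol for the gap by which the hydrogen member would lie below the other, both barriers taken in electronic energy above the complex of the two partners at ωB97M-V/def2-TZVP//B3LYP-D3(BJ)/def2-SVP in the gas phase, came out 0.4 kcal/mol too large, which counts as a hit. Set side by side, the barrier in electronic energy above the complex of the two partners at ωB97M-V/def2-TZVP//B3LYP-D3(BJ)/def2-SVP in the gas phase of the methyl member lies 1.6 kcal/mol above that of the hydrogen member.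

Each transition state can now be taken bond by bond, starting at the atom that carries the change. For the bonds, by bond order is meant the Wiberg bond order in the IAO basis, at B3LYP-D3(BJ)/def2-SVP. Along the path, the transition state is central in both members. At the forming carbon-carbon bond, C8-C7 at the transition state of the hydrogen member, 2.23 Å, is shorter than C7-C8 at the transition state of the methyl member, 2.30 Å. Then the other bond at C7, the one that breaks: C7-H7 at the transition state of the hydrogen member, 1.61 Å, and that bond at the transition state of the methyl member, 1.62 Å, are about the same. At N9, N9-H7 at the transition state of the hydrogen member, 1.15 Å, and H7-N9 at the transition state of the methyl member, 1.15 Å, are about the same, and N9-C8 at the transition state of the hydrogen member, 1.62 Å, and that bond at the transition state of the methyl member, 1.61 Å, are about the same.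

How far each bond has come is a question for each member in turn. At the transition state of the hydrogen member, C8-C7 is less advanced than N9-H7, and at the transition state of the hydrogen member, C7-H7 is further along than C8-C7. In that structure, at the transition state of the hydrogen member, C8-C7 and N9-C8 are about equally far along. At the transition state of the methyl member, H7-N9 is further along than C7-C8, and at the transition state of the methyl member, C7-H7 is further along than C7-C8. In this second structure, at the transition state of the methyl member, N9-C8 and C7-C8 are about equally far along.

Taking the bonds as a set, the mean share of their change in bond order that the four forming and breaking bonds have made at the transition state of the hydrogen member, 51%, and that at the transition state of the methyl member, 51%, are about the same, and the synchronicity at the transition state of the hydrogen member, 0.77, and that at the transition state of the methyl member, 0.76, are about the same. For the products, the reaction energy in electronic energy between the minima at the two ends of the path at ωB97M-V/def2-TZVP//B3LYP-D3(BJ)/def2-SVP in the gas phase for the hydrogen member, -3.0 kcal/mol, and that for the methyl member, -2.3 kcal/mol, are about the same.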